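In `O=[C:2]1[C@H:7]2C[C@H](c3nccs3)[C@H:1]([CH:3]=[CH:6]2)[O:8]1>>O=[C:2]=[O:8].c1csc([C@H]2C[CH:7]=[CH:6][CH:3]=[CH:1]2)n1`, the bonds to deal with are easy to name: C7-C2 and C1-O8 have to break, and no bond has to be made between atoms that start apart. The step drawn here, read from left to right, is a retro-Diels-Alder loss of carbon dioxide from the bicyclic adduct of a 2-pyrone and an alkene.

The reactant is a bridged lactone with C1 and C7 as its two bridgeheads, each carrying one hydrogen. Three links of two atoms run between them: the alkene carbons C3 and C6, the ester link of C2 and O8, and a saturated pair of carbons. In that pair, a methylene sits on C7, and a carbon with one hydrogen and a thiazole ring sits on C1. The thiazole is attached through its carbon between nitrogen and sulfur. C2 and O8 leave as carbon dioxide, in which O8-C2 rises to a double bond. In the six-membered carbon ring, C7-C6 rises to a double bond, C3-C1 rises to a double bond, and C6-C3 drops to a single bond. The resulting cyclohexadiene has the methylene next to C7 and the thiazole-bearing carbon next to C1.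

Nothing was optimised in a solvent model: the gas-phase geometries are kept, and the energy in such a model is computed on them as they are; as its zero a barrier has the reactant at its lowest located minimum; the level is B3LYP-D3(BJ)/def2-SVP throughout, and the kind of energy is electronic. For this step a barrier of 32.5 kcal/mol in the gas phase stands beside one of 31.4 kcal/mol in a conductor-like polarizable continuum model of toluene; that makes a shift of -1.1 kcal/mol. With 400 steps of this class counted, the shift of the barrier has -0.9 kcal/mol as its median and -1.2 kcal/mol to -0.3 kcal/mol as the span of eight in ten; this step belongs to those counted and lies within that span. As for a further step of this class, the estimate of the barrier in the conductor-like model of toluene is the value in the gas phase less 0.9 kcal/mol, in most cases within 0.6 kcal/mol, the farthest that the span runs from its median; such a margin leaves the continuum model's own error aside; the margin of this class is larger than half of its median shift (0.6 kcal/mol against 0.9 kcal/mol): in eight of ten counted steps the barrier shifts the same way, by -1.2 kcal/mol at one end and -0.3 kcal/mol at the other. This step's barrier by the rule is 32.5 kcal/mol less 0.9 kcal/mol, which is 31.6 kcal/mol, while the conductor-like model of toluene gives 31.4 kcal/mol, and that leaves 0.2 kcal/mol, inside the margin; without the 0.9 kcal/mol of the rule the gap is 1.1 kcal/mol.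

How often such an estimate holds was counted on some computed cases of the class; for further cases it may hold less often.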